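`C=C[C:3]#[N+:2][O-:8].C/[N:7]=[CH:6]/CC(F)(F)F>>C=C[C:3]1=[N:2][O:8][C@@H:6](CC(F)(F)F)[N:7]1C`

`C=C[C:3]#[N+:2][O-:8].C/[N:7]=[CH:6]/CC(F)F>>C=C[C:3]1=[N:2][O:8][C@H:6](CC(F)F)[N:7]1C`

Each of the two reactions drawn here, read from left to right, is a 1,3-dipolar cycloaddition of a nitrile oxide to an imine.

The trifluoromethyl member and the difluoromethyl member start from the same nitrile oxide: C3, N2 and O8 stand in a row, with a vinyl group on C3, the formal plus charge on N2 and the minus charge on O8. In both members the imine has a methyl group on N7, while C6 carries one hydrogen and a methylene arm. The reacting centres are also the same. Two new bonds form, C3-N7 and O8-C6. No bond is cut outright as drawn: C3-N2 drops from a triple to a double bond, and N7-C6 drops to a single bond. The one changed group stands at the end of the methylene arm. The methylene carbon is bonded to C6, an atom that gains a bond, so one carbon stands between the changed group and C6. The trifluoromethyl member has three fluorines on that end carbon; the difluoromethyl member has two fluorines and a hydrogen. Each product is a neutral five-membered ring of C3, N2, O8, C6 and N7, with the vinyl group on C3, the methyl group on N7 and the fluorinated arm on C6, now a stereocentre.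

No structure is optimised anew for the other kind of energy: geometries and harmonic frequencies are those of B3LYP-D3(BJ)/def2-SVP; every barrier below is computed at B3LYP-D3(BJ)/def2-SVP in the gas phase; both members' barriers are counted from the separated molecules; at 1.0 kcal/mol or less a gap counts as too close to call; the free energies are for 298.15 K, each molecule taken as an ideal gas at 1 atm; two freely moving molecules have become one body at the saddle point, which trades translation and rotation for vibration, and the free energy counts this trade where the electronic energy does not.

In electronic energy the calculation gives 4.6 kcal/mol for the trifluoromethyl member and 2.7 kcal/mol for the difluoromethyl member: the two lie 1.9 kcal/mol apart, and the difluoromethyl member has the lower barrier.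

For the trifluoromethyl member the barrier in free energy is 17.5 kcal/mol, for the difluoromethyl member it is 16.5 kcal/mol: 1.0 kcal/mol apart, and so too close to call.

With the change of the kind of energy the trifluoromethyl member's barrier moves by +12.9 kcal/mol and the difluoromethyl member's by +13.8 kcal/mol; the difluoromethyl member's barrier less the trifluoromethyl member's makes a gap of -1.9 kcal/mol before the change and of -1.0 kcal/mol after, a move of 0.9 kcal/mol.

With 70 pairs of 61 reactions of this class counted, the median size of a barrier's move is 13.1 kcal/mol, that of a gap's move 0.8 kcal/mol; 1.5 kcal/mol or less is the move of eight gaps in ten; where the gap is called in electronic energy, in 59 pairs, the order holds in free energy in 46, turns in none and is too close to call in 13; this pair is among those counted.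

Turning to a further pair of the class, the gap in electronic energy carries over to free energy as it is, within 1.5 kcal/mol in eight cases of ten; a barrier by itself moves by 13.1 kcal/mol in the median, at least twice as far as a gap (0.8 kcal/mol); what is counted is what the change of the kind of energy does to a pair's gap, not the error of the harmonic treatment.

Worked on this pair: a move of 0.9 kcal/mol, within the allowance of 1.5 kcal/mol; the pair's order, called in electronic energy, comes too close to call in free energy.

How often such an estimate holds was counted on some computed cases of the class; for further cases it may hold less often.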